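`C[B:6](c1cccc(Cl)c1)[CH2:8][C:1]#[N:7]`

Bonds to make and break: B6-N7 forms and B6-C8 breaks, in `C[B:6](c1cccc(Cl)c1)[CH2:8][C:1]#[N:7]>>C[B:6](c1cccc(Cl)c1)[N:7]=[C:1]=[CH2:8]`. The step drawn here, read from left to right, is a 1,3 shift of boron from carbon to nitrogen in alpha-boryl nitriles.

Left side first. B6 carries three groups: a methyl group, a chlorophenyl ring and the methylene carbon C8. C8 is joined to C1, and C1 is triple-bonded to N7, so the left side is a cyano group on a methylene carbon that sits on boron. Right side: B6 still has its methyl group and its ring, but its third bond now goes to N7. C1 stands between C8 and N7 with a double bond to each. The chain C8, C1, N7 stays connected, and B6 changes the end it sits on. Comparing the drawings, C8-C1 rises to a double bond, and C1-N7 goes from triple to double.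

Bookkeeping check from the drawings: C1 has four bonds on both sides, one plus three on the left and two plus two on the right. N7 has three bonds on both sides, C8 has four on both sides and keeps its two hydrogens, and B6 has three on both sides. The ring, its chlorine and the methyl group stay as drawn, so I leave them aside from here on. The path between these two drawings is the calculation's to tell.

Conventions for these notes: here the level is B3LYP-D3(BJ)/def2-SVP in the gas phase, energies are told in electronic energy and a barrier is measured from the minimum at the reactant end of the path, save where something else is named. Also, charges are IAO charges and bond orders are Wiberg bond orders in the IAO basis.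

What do B6-N7 and B6-C8 look like partway up the path? The point at 25% of the stretch of the path in which the bonds change has an electronic energy at B3LYP-D3(BJ)/def2-SVP in the gas phase of 18.3 kcal/mol above the minimum at the reactant end of the path, with 2.21 Å for B6-N7 (bond order 0.22), 1.65 Å for B6-C8 (0.81).

Where does the transition state lie? The transition state comes at 48% of the stretch of the path in which the bonds change.

And how far have the bond changes come by then? Judged by how far the bond changes have come at the transition state, 54% on average (under 40% early, over 60% late), the transition state is central; the per cent of the stretch says where it lies on the way, which is another measure.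

How high is the saddle point? The calculation gives a barrier that comes to 27.0 kcal/mol above the minimum at the reactant end of the path, in electronic energy at B3LYP-D3(BJ)/def2-SVP in the gas phase. Beside it stands a barrier that comes to 26.4 kcal/mol above the minimum at the reactant end of the path, in electronic energy at ωB97M-V/def2-TZVP//B3LYP-D3(BJ)/def2-SVP in the gas phase.

The path runs in one stage.

Where do B6-N7 and B6-C8 stand at the close of the stretch? The point at 100% of the stretch of the path in which the bonds change has an electronic energy at B3LYP-D3(BJ)/def2-SVP in the gas phase of 9.8 kcal/mol above the minimum at the reactant end of the path, with 1.48 Å for B6-N7 (bond order 1.00), 3.13 Å for B6-C8 (0.03). Note that the point at 100% of that stretch is not the path's end: its energy stands 17.6 kcal/mol above the minimum at the product end of the path. The step comes out with a -7.8 kcal/mol reaction energy between the minima at the two ends of the path, in electronic energy at B3LYP-D3(BJ)/def2-SVP in the gas phase. With the geometries unchanged, a better level, ωB97M-V/def2-TZVP, gives this step a reaction energy of -0.8 kcal/mol.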